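`[O:3]=[CH2:9].C[CH:2](O)[NH2:6]`

Four bonds have to change hands here. C9-H2 forms and O3-H6 forms on the formaldehyde side, while H2-C2 breaks and H6-N6 breaks on the side of the amino alcohol. Written out with its labels, the step is `[O:3]=[CH2:9].C[CH:2](O)[NH2:6]>>[OH:3][CH3:9].[H]/[N:6]=[C:2](\C)O`.

Reading the structures, `[CH2:9]=[O:3]` takes up two hydrogens and leaves as `[CH3:9][OH:3]`. The partner `C[CH:2]([NH2:6])O` gives up the hydrogen on C2 and one hydrogen on N6 and leaves as `[H]/[N:6]=[C:2](\C)O`. In the drawings, C9-O3 drops to a single bond and C2-N6 rises to a double bond. At the saddle point the reacting atoms form a ring of six: C9, H2, C2, N6, H6 and O3. So both hydrogens are handed over within one ring, carbon to carbon on one edge and nitrogen to oxygen on the other.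

As somebody who makes compounds and reads such results from the outside, I have two plain questions. How high is the climb to that ring? And how much does the answer depend on which level is asked, when the structures themselves are left untouched?

A convention is needed before any energy is quoted: barriers are counted from the separated molecules; unless something else is named they are given in electronic energy, in the gas phase, at B3LYP-D3(BJ)/def2-SVP. That is also the level at which the saddle point and the minima on both sides were optimised; every other level is a single point on those structures.

For the climb at the geometry's own level the calculation gives a 16.7 kcal/mol barrier in electronic energy above the separated molecules at B3LYP-D3(BJ)/def2-SVP in the gas phase. For the balance of the step it gives a reaction energy of -10.3 kcal/mol in electronic energy between the separate, relaxed molecules of the two sides at B3LYP-D3(BJ)/def2-SVP in the gas phase.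

What does the same functional say once its dispersion term is taken away? The calculation then gives a 20.4 kcal/mol barrier in electronic energy above the separated molecules at B3LYP/def2-SVP//B3LYP-D3(BJ)/def2-SVP in the gas phase. Put as a shift, at B3LYP-D3(BJ)/def2-SVP, in electronic energy, the D3(BJ) dispersion term lowers the barrier, counted from the separated molecules, by 3.7 kcal/mol. The balance of the step comes out as a reaction energy of -10.8 kcal/mol in electronic energy between the separate, relaxed molecules of the two sides at B3LYP/def2-SVP//B3LYP-D3(BJ)/def2-SVP in the gas phase.

Next comes another functional with another basis set. Here the calculation gives a 25.3 kcal/mol barrier in electronic energy above the separated molecules at M06-2X/def2-TZVP//B3LYP-D3(BJ)/def2-SVP in the gas phase. Against the geometry's own level, going from B3LYP-D3(BJ)/def2-SVP to M06-2X/def2-TZVP//B3LYP-D3(BJ)/def2-SVP, in electronic energy in the gas phase, raises the barrier, counted from the separated molecules, by 8.5 kcal/mol. For the two sides of the step it gives a reaction energy of -11.9 kcal/mol in electronic energy between the separate, relaxed molecules of the two sides at M06-2X/def2-TZVP//B3LYP-D3(BJ)/def2-SVP in the gas phase.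

The remaining functional uses that same basis set. The balance of the step comes out as a reaction energy of -10.9 kcal/mol in electronic energy between the separate, relaxed molecules of the two sides at ωB97M-V/def2-TZVP//B3LYP-D3(BJ)/def2-SVP in the gas phase. For the climb the calculation gives a 26.1 kcal/mol barrier in electronic energy above the separated molecules at ωB97M-V/def2-TZVP//B3LYP-D3(BJ)/def2-SVP in the gas phase. Against the geometry's own level, going from B3LYP-D3(BJ)/def2-SVP to ωB97M-V/def2-TZVP//B3LYP-D3(BJ)/def2-SVP, in electronic energy in the gas phase, raises the barrier, counted from the separated molecules, by 9.4 kcal/mol.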